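Question: how does the three-membered ring of `C=N[N@+:9]1(C)[N-:1][N:5]1C` open to `C=NN(C)/N=N/C`, how high is the barrier, and what does the transition state look like?

On seeing the structures, the forecaster thought of a ring of three nitrogen atoms that would open easily. The drawing shows a positive formal charge on N9 and a negative one on N1, with a methyl group on N9 and another on N5. The labelled reaction is `C=N[N@+:9]1(C)[N-:1][N:5]1C>>C=N[N:9](C)/[N:1]=[N:5]/C`. In it N9-N5 breaks, and N1-N5 rises to a double bond.

The forecaster pictured the lone pair on N1 folding toward N5 while the ring bond stretches, and it reasoned that the pair of the ring bond would end as a nonbonding pair on N9. The forecaster argued that single bonds between nitrogen atoms should be weak, above all next to a positively charged nitrogen. It thought that the negative charge on N1 would be poorly accommodated in the ring and would be relieved in the open chain. The forecaster judged that the small ring itself would add to the push toward opening. From all this a low barrier was expected. The forecaster concluded that the product should lie well below the charge-separated reactant, so that the transition state would come early. It expected the ring bond to be only moderately stretched there.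

Now to the geometry of the breaking bond. The optimised reactant has an N9-N5 distance of 1.45 Å at the reactant end of the path, and the saddle point has an N9-N5 distance of 1.66 Å at the transition state. On this length, the forecast of 1.90 Å for N9-N5 is 0.24 Å longer than the calculated value.

Next comes the electronic side of the saddle point, with one convention to fix: bond orders are Wiberg bond orders in the IAO basis and charges are IAO charges, at B3LYP-D3(BJ)/def2-SVP. The breaking bond keeps an N9-N5 bond order of 0.64 at the transition state, and its neighbour in the ring shows an N1-N5 bond order of 1.17. Expressed as progress, N9-N5 stands at 33% of its change in bond order. The positive nitrogen carries 0.28 e on N9 at the reactant end of the path and 0.23 e on N9 at the transition state. As for the course of the path, along the path the bonds change in one stage. Where the saddle point lies along the path is the next question: the blind forecast that the transition state would be early holds: this is an early transition state.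

The energies remain, and they need their convention: unless something else is named, an energy here is an electronic energy at M06-2X/def2-TZVP on geometries from B3LYP-D3(BJ)/def2-SVP in the gas phase, and a barrier is counted from the minimum at the reactant end of the path. The ring opening comes with a reaction energy in electronic energy between the minima at the two ends of the path at M06-2X/def2-TZVP//B3LYP-D3(BJ)/def2-SVP in the gas phase that comes to -70.9 kcal/mol. A look at another functional yields a 9.4 kcal/mol barrier in electronic energy above the minimum at the reactant end of the path at ωB97M-V/def2-TZVP//B3LYP-D3(BJ)/def2-SVP in the gas phase. The calculation finds a 10.6 kcal/mol barrier in electronic energy above the minimum at the reactant end of the path at M06-2X/def2-TZVP//B3LYP-D3(BJ)/def2-SVP in the gas phase. The blind forecast of 12.0 kcal/mol for the barrier in electronic energy above the minimum at the reactant end of the path at M06-2X/def2-TZVP//B3LYP-D3(BJ)/def2-SVP in the gas phase lies 1.4 kcal/mol over the calculated value and counts as a hit.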